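Look at this step with me: `C[C@H:2]([CH:9]=O)[CH2:6][NH2:5]>>C[CH:2]=[CH2:6].O=[CH:9][NH2:5]`. On seeing it, the forecaster thought of a fragmentation of a three-carbon chain into two small molecules. Now read the drawing yourself. C2 carries a methyl group and the aldehyde carbon C9, and C6 joins C2 to the amine nitrogen N5. On the right you see propene and formamide, and no hydrogen changes its partner anywhere. Which bonds must change? N5-C9 forms, C2-C9 breaks, C6-N5 breaks, and C2-C6 rises to a double bond.

What height would the forecaster put on such a step? The forecaster pictured the aldehyde carbon passing from carbon to nitrogen in a four-centre array. Such an array should be electronically unfavourable unless the nitrogen lone pair could reach C9. The forecaster reasoned that this lone pair could approach the electrophilic carbonyl carbon. It argued that the carbonyl oxygen could accept charge and soften the four-centre geometry. With no acid or base to assist and two bonds to sever, the barrier should still lie above typical pericyclic values.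

And the geometry? The forecaster reasoned that nitrogen must build new bonding before releasing its old partner. N5-C9 should therefore be stretched beyond an amide bond yet clearly bonding. The yielding C6-N5 should be the longer of the two. The forecaster judged that the new amide and alkene would offset the two lost bonds. It concluded that the transition state should sit centrally between the two ends.

Now we turn to the calculation. One convention comes first: barriers are counted from the minimum at the reactant end of the path; unless something else is named they are given in electronic energy, in the gas phase, at ωB97M-V/def2-TZVP//B3LYP-D3(BJ)/def2-SVP. How high is the climb, then? With the saddle point and the minima on both sides kept as optimised at B3LYP-D3(BJ)/def2-SVP, the barrier in electronic energy above the minimum at the reactant end of the path in the gas phase comes to 59.5 kcal/mol at B3LYP-D3(BJ)/def2-SVP, 64.1 kcal/mol at M06-2X/def2-TZVP and 63.9 kcal/mol at ωB97M-V/def2-TZVP. The blind forecast of 58.0 kcal/mol for the barrier in electronic energy above the minimum at the reactant end of the path at ωB97M-V/def2-TZVP//B3LYP-D3(BJ)/def2-SVP in the gas phase lies 5.9 kcal/mol under the calculated value. The whole step carries a 2.0 kcal/mol reaction energy in electronic energy between the minima at the two ends of the path at ωB97M-V/def2-TZVP//B3LYP-D3(BJ)/def2-SVP in the gas phase.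

Next, take the new bond. The optimised structures give N5-C9 measuring 1.36 Å at the product end of the path and N5-C9 measuring 1.54 Å at the transition state. The forecast of 1.75 Å for N5-C9 is 0.21 Å longer than the calculated value. What about the nitrogen's old partner? The calculation starts from C6-N5 measuring 1.46 Å at the reactant end of the path and arrives at C6-N5 measuring 1.97 Å at the transition state. The forecast of 2.05 Å for C6-N5 is 0.08 Å longer than the calculated value and counts as a hit. For the bond to the aldehyde carbon, the path runs through C2-C9 measuring 1.52 Å at the reactant end of the path and C2-C9 measuring 1.89 Å at the transition state.

Lengths alone leave you with one open question: how far has each bond come? Here you need a second convention: charges are IAO charges and bond orders are Wiberg bond orders in the IAO basis, at B3LYP-D3(BJ)/def2-SVP. The new bond carries a bond order of 0.83 for N5-C9 at the transition state. Of the two breaking bonds, the bond order of C2-C9 at the transition state, 0.51, and that of C6-N5, 0.46, are about the same. The two chain carbons show a bond order of 1.28 for C2-C6 at the transition state. Now set those values against where each bond is heading. N5-C9 has covered 66% of the way to its product bond order. For the breaking bonds, C2-C9 has covered 48% of the way to its product bond order, and C6-N5 has covered 55% of the way to its product bond order. The three forming and breaking bonds have made 56% of their change in bond order on average. Along the path the bonds change in one stage. At the transition state, N5-C9 is further along than C2-C9, and along the path N5-C9 changes before C2-C9. So where between the two ends does this saddle point sit? The blind forecast that the transition state would be central holds: the transition state is central.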